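Student: When someone quotes the barrier of a step, which number do they actually mean?

Tutor: Take one step and start from its structures. In `C[C:6](=[O:4])[CH:1]=[C:3]=[O:5]` the ketene carbon C3 holds O5 by a double bond and is also double-bonded to C1. Next to C1 stands C6, which carries a methyl group and the carbonyl oxygen O4. In `[CH:2]#[C:10]SC` the alkyne carbon C10 carries a methylthio group, while C2 at the other end bears a hydrogen. The new bonds are O4-C2 and C3-C10. C6-C1 rises to a double bond, C1-C3 drops to a single bond, O4-C6 drops to a single bond, and C2-C10 drops from a triple to a double bond. The product `CSc1coc(C)cc1=O` has a six-membered ring.

The step drawn here, read from left to right, is a [4+2] cycloaddition of an alpha-oxoketene with an alkyne to a 4H-pyran-4-one.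

How high is the climb to the saddle point of this step? And how many different numbers can one and the same saddle point carry?

The level is ωB97M-V/def2-TZVP//B3LYP-D3(BJ)/def2-SVP in the gas phase and the energies are given in electronic energy, unless something else is named; a barrier is counted from the separated molecules. The saddle point of this step carries a 23.1 kcal/mol barrier in electronic energy above the separated molecules at ωB97M-V/def2-TZVP//B3LYP-D3(BJ)/def2-SVP in the gas phase.

Now go through the kinds of energy in turn. The first stop is a 24.0 kcal/mol barrier in electronic energy with zero-point energy above the separated molecules at ωB97M-V/def2-TZVP//B3LYP-D3(BJ)/def2-SVP in the gas phase. Next comes a 23.6 kcal/mol barrier in enthalpy above the separated molecules at ωB97M-V/def2-TZVP//B3LYP-D3(BJ)/def2-SVP in the gas phase. The step to free energy brings a 35.9 kcal/mol barrier in free energy (harmonic, 1 atm) above the separated molecules at ωB97M-V/def2-TZVP//B3LYP-D3(BJ)/def2-SVP in the gas phase.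

The harmonic picture can be replaced for the soft vibrations. The treatment of low modes after Grimme places the entropy of each vibration between that of a harmonic oscillator and that of a free rotor, closer to the rotor the softer the vibration, and it leaves zero-point energy and enthalpy harmonic. With that treatment the saddle point stands at a 36.9 kcal/mol barrier in free energy (low modes after Grimme, 1 atm) above the separated molecules at ωB97M-V/def2-TZVP//B3LYP-D3(BJ)/def2-SVP in the gas phase. The other standard state brings a 34.0 kcal/mol barrier in free energy (harmonic, 1 M) above the separated molecules at ωB97M-V/def2-TZVP//B3LYP-D3(BJ)/def2-SVP in the gas phase and a 35.0 kcal/mol barrier in free energy (low modes after Grimme, 1 M) above the separated molecules at ωB97M-V/def2-TZVP//B3LYP-D3(BJ)/def2-SVP in the gas phase.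

Now keep the geometries and vary the method instead. Across the four levels, the barrier in electronic energy above the separated molecules in the gas phase, always with the saddle point and the minima on both sides as optimised at B3LYP-D3(BJ)/def2-SVP, comes to 14.9 kcal/mol at B3LYP-D3(BJ)/def2-SVP, 19.0 kcal/mol at B3LYP-D3(BJ)/def2-TZVP, 24.8 kcal/mol at ωB97X-D/def2-TZVP and 23.1 kcal/mol at ωB97M-V/def2-TZVP. Two comparisons start from the level of the geometry itself. In the first, the functional stays and the basis set differs. Set against B3LYP-D3(BJ)/def2-SVP, B3LYP-D3(BJ)/def2-TZVP//B3LYP-D3(BJ)/def2-SVP raises the barrier, counted from the separated molecules, by 4.1 kcal/mol, both in electronic energy in the gas phase. In the second, the functional differs as well. Set against B3LYP-D3(BJ)/def2-SVP, ωB97X-D/def2-TZVP//B3LYP-D3(BJ)/def2-SVP raises the barrier, counted from the separated molecules, by 9.9 kcal/mol, both in electronic energy in the gas phase.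

The medium comes last, with two solvents and two continuum models for each. Going from the gas phase to a conductor-like polarizable continuum model of acetonitrile at B3LYP-D3(BJ)/def2-SVP, in electronic energy, raises the barrier, counted from the separated molecules, by 3.0 kcal/mol, and going from the gas phase to the SMD (solvation model based on density) continuum model of acetonitrile at B3LYP-D3(BJ)/def2-SVP, in electronic energy, raises the barrier, counted from the separated molecules, by 2.4 kcal/mol. The second solvent takes the same two models. Going from the gas phase to a conductor-like polarizable continuum model of toluene at B3LYP-D3(BJ)/def2-SVP, in electronic energy, raises the barrier, counted from the separated molecules, by 1.6 kcal/mol, and going from the gas phase to the SMD (solvation model based on density) continuum model of toluene at B3LYP-D3(BJ)/def2-SVP, in electronic energy, raises the barrier, counted from the separated molecules, by 1.3 kcal/mol.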